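`C[Si](C)(C)C[n:8]1[n:4][c:7](C)[o:2][c:9]1=O>>C[Si](C)(C)C[N-:8][N+:4]#[C:7]C.O=[C:9]=[O:2]`

`C[c:7]1[n:4][n:8](-c2ccc(C#N)cc2)[c:9](=O)[o:2]1>>C[C:7]#[N+:4][N-:8]c1ccc(C#N)cc1.O=[C:9]=[O:2]`

Read from left to right, both reactions drawn here are of one class: each is a loss of carbon dioxide from a 1,3,4-oxadiazol-2(3H)-one to a nitrile imine.

The single change between the two structures is the group on N8: the (trimethylsilyl)methyl member carries a (trimethylsilyl)methyl group there, the 4-cyanophenyl member a 4-cyanophenyl group. In the (trimethylsilyl)methyl member, a methylene carbon links N8 to a silicon atom that bears three methyl groups. In the 4-cyanophenyl member, a carbon of a benzene ring is bonded directly to N8, and the cyano group stands on the ring carbon opposite that one. Everything else is common to both reactions. Each reactant is a five-membered heterocycle with two adjacent nitrogens, one oxygen and two carbons in the ring. Round the ring, N8 is bonded to N4, N4 by a double bond to C7, C7 to O2, O2 to C9, and C9 back to N8. C7 bears a methyl group, and C9 is a carbonyl carbon with an exocyclic oxygen. Two ring bonds break, C7-O2 and N8-C9, and no bond forms between atoms that were apart. The changed group thus stands directly on N8, an atom of a breaking bond. The ring falls into two fragments. C9 departs with O2 and the exocyclic oxygen as carbon dioxide, and C9-O2 rises to a double bond. The other product is the nitrile imine: a methyl group on C7, C7-N4 drawn as a triple bond, a formal positive charge on N4, and a formal negative charge on N8, which keeps the changed group.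

Every barrier below is an electronic energy in the gas phase; one set of geometries, from B3LYP-D3(BJ)/def2-SVP, serves both levels; two barriers that lie 1.0 kcal/mol or less apart count as too close to call; the zero of both barriers is the reactant at its lowest located minimum.

The (trimethylsilyl)methyl member's barrier stands at 55.0 kcal/mol and the 4-cyanophenyl member's at 53.2 kcal/mol at B3LYP-D3(BJ)/def2-SVP: the two lie 1.8 kcal/mol apart, and the 4-cyanophenyl member has the lower barrier.

The (trimethylsilyl)methyl member comes to a barrier of 52.5 kcal/mol at B3LYP-D3(BJ)/def2-TZVP, the 4-cyanophenyl member to one of 50.7 kcal/mol: the 4-cyanophenyl member has the lower one, by 1.8 kcal/mol.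

The (trimethylsilyl)methyl member's barrier moves by -2.5 kcal/mol from B3LYP-D3(BJ)/def2-SVP to B3LYP-D3(BJ)/def2-TZVP, the 4-cyanophenyl member's by -2.5 kcal/mol: taken as the 4-cyanophenyl member's barrier less the (trimethylsilyl)methyl member's, the gap is -1.8 kcal/mol before the change and after, no move to the tenth.

Among 86 counted pairs that 41 reactions of the class form, a single barrier moves by a median of 2.5 kcal/mol, the gap of a pair by a median of 0.1 kcal/mol, signs left aside; eight of ten gaps keep within 0.4 kcal/mol; the order that is called at B3LYP-D3(BJ)/def2-SVP, in 29 pairs, stands at B3LYP-D3(BJ)/def2-TZVP in 26, is turned round in none and is too close to call in 3; the count holds this pair too.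

With a further pair of the class in view, the gap at B3LYP-D3(BJ)/def2-TZVP is usually found within 0.4 kcal/mol of the gap at B3LYP-D3(BJ)/def2-SVP; against a gap's 0.1 kcal/mol, a barrier's own median move is 2.5 kcal/mol: twice as much or more; none of these numbers says how accurate either level is.

This pair's own move of the gap, 0.0 kcal/mol, lies within the 0.4 kcal/mol of eight in ten; the pair's order holds: the 4-cyanophenyl member has the lower barrier at B3LYP-D3(BJ)/def2-SVP and at B3LYP-D3(BJ)/def2-TZVP.

How often such an estimate holds was counted on some computed cases of the class; for further cases it may hold less often.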